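The forecaster saw the structures and the bonds that change. It saw no number of the calculation. As drawn, the step is `C[C:1](=O)[C@:6]1(c2cccnc2)[CH:9]=[CH:7][CH:8]=[CH:3]1>>C[C:1](=O)[C@H:9]1[C:6](c2cccnc2)=[CH:3][CH:8]=[CH:7]1`.

As drawn, from left to right, this step is a [1,5]-sigmatropic shift of an acyl group around a cyclopentadiene ring.

What can be read off the drawing? Both sides hold a five-membered carbon ring. In the reactant, the ring carbon C6 carries the acetyl group and a pyridyl ring. The acetyl carbon C1 is bonded to C6 on the left and to the neighbouring ring carbon C9 on the right. So C1-C6 breaks and C1-C9 forms. C9-C7 and C8-C3 drop to single bonds, while C6-C3 and C7-C8 rise to double bonds. The pyridyl ring stays on C6.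

What barrier would the structures suggest? The forecaster reasoned that an acyl group would be a good migrator. It expected the carbonyl carbon to accept electron density from the ring in a bridged transition state. It also thought the oxygen lone pair would help hold the migrating carbon in place. The barrier should lie beneath that of a simple alkyl shift, and it should also lie beneath that of a hydrogen shift on the same ring.

Where would the transition state fall? The forecaster judged that the pyridyl group would gain conjugation in the product. It concluded that the step would be strongly downhill. It reasoned that the transition state would therefore come before symmetric bridging. C1-C6 should be stretched only moderately at that point, and C1-C9 should still be noticeably longer. It thought the pyridyl group would help loosen C1-C6. The forecaster concluded that the transition state would be early.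

What does the saddle point look like? The computed structure has a single imaginary frequency of 474i cm-1. The bond to C6 begins with a C1-C6 distance of 1.58 Å at the reactant end of the path, and the saddle point has a C1-C6 distance of 1.95 Å at the transition state.

The forecast of 2.05 Å for C1-C6 is 0.10 Å longer than the calculated value and counts as a hit.

On the side of C9, the optimised structure has a C1-C9 distance of 1.98 Å.

The forecast of 2.25 Å for C1-C9 is 0.27 Å longer than the calculated value.

The path ends with a C1-C9 distance of 1.54 Å at the product end of the path.

How far has the bonding changed at that point? By bond order is meant the Wiberg bond order in the IAO basis, by charge the IAO charge, at B3LYP-D3(BJ)/def2-SVP. The two bonds at the migrating carbon show a C1-C6 bond order of 0.40 at the transition state and a C1-C9 bond order of 0.36. Around the ring stand a C6-C3 bond order of 1.27 and a C7-C8 bond order of 1.38. Next to them come a C9-C7 bond order of 1.40 and a C8-C3 bond order of 1.49. In terms of progress, C1-C6 stands at 55% of its change in bond order, and C1-C9 stands at 38% of its change in bond order. The two forming and breaking bonds have made 46% of their change in bond order on average, with a synchronicity of 0.81 at the transition state. Along the path the bonds change in one stage. As for the position of the saddle point on the path, the blind forecast that the transition state would be early does not hold: the transition state is central.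

What remains is the energy. For these numbers, barriers are counted from the minimum at the reactant end of the path; unless something else is named they are given in enthalpy, in the gas phase, at M06-2X/def2-TZVP//B3LYP-D3(BJ)/def2-SVP. The overall balance of the step is a -8.0 kcal/mol reaction energy in enthalpy between the minima at the two ends of the path at M06-2X/def2-TZVP//B3LYP-D3(BJ)/def2-SVP in the gas phase.

Next, the medium. Going from the gas phase to the SMD (solvation model based on density) continuum model of acetonitrile at B3LYP-D3(BJ)/def2-SVP, in electronic energy, moves the barrier, counted from the reactant at its lowest located minimum, by 0.2 kcal/mol, which counts as about the same. Going from the gas phase to the SMD (solvation model based on density) continuum model of toluene at B3LYP-D3(BJ)/def2-SVP, in electronic energy, moves the barrier, counted from the reactant at its lowest located minimum, by 0.0 kcal/mol, which counts as about the same.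

How high is the climb? In the calculation, keeping the structures of the saddle point and of the minima on both sides as B3LYP-D3(BJ)/def2-SVP gave them, the barrier in enthalpy above the minimum at the reactant end of the path in the gas phase is 14.5 kcal/mol at B3LYP-D3(BJ)/def2-SVP, 14.5 kcal/mol at B3LYP-D3(BJ)/def2-TZVP, 15.9 kcal/mol at M06-2X/6-311+G(d,p), 15.8 kcal/mol at M06-2X/6-31G(d) and 15.6 kcal/mol at M06-2X/def2-TZVP. The blind forecast of 17.0 kcal/mol for the barrier in enthalpy above the minimum at the reactant end of the path at M06-2X/def2-TZVP//B3LYP-D3(BJ)/def2-SVP in the gas phase lies 1.4 kcal/mol over the calculated value and counts as a hit.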